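The groups next to the metal open this case, and the drawing holds all of them: `[Pd:6]([CH2:5][CH2:4]c1cc(cnc1)OC(c1n[nH]c([N+]([O-])=O)c1)=O)([Br:2])<-[P:1](C1CCCCC1)(C1CCCCC1)c1c(cccc1)-c1c(cccc1OC)OC>>[PdH:6]<-1(<-[P:1](c2c(-c3c(cccc3OC)OC)cccc2)(C2CCCCC2)C2CCCCC2)(<-[CH2:5]=[CH:4]1c1cncc(OC(c2n[nH]c([N+]([O-])=O)c2)=O)c1)[Br:2]`
The ligands of Pd6 at the start include a dimethoxybiphenylyl dicyclohexylphosphine and bromide. Beside them sits an alkyl chain: C5 is bonded to Pd6 and to C4, and C4 carries H4 along with a pyridine ring. That ring bears, through an oxygen, an ester whose carbonyl carbon joins a pyrazole ring, and the pyrazole in turn carries a nitro group and a hydrogen on a ring nitrogen. The pyridine nitrogen, the ester and the nitro group keep the same bonds at both ends of the drawing, and attention can stay on the metal and the chain.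

The step is the loss of a beta hydrogen from a palladium alkyl to the metal. In the drawing Pd6-H4 forms while C4-H4 breaks; C4 joins Pd6 as part of the bound alkene. The end form carries the phosphine, the bromide, H4 and the alkene, whose carbons C5 and C4 share a side-on hold, and the pyridine ring now hangs from the alkene carbon C4. Both energies and geometries were obtained with OrbMol v2 (a neural network potential).

The drawing leaves some matters open. Does anything besides C4 hold H4 at the start? At the start H4 and C4 are held by Pd6 in an agostic contact, which the drawing leaves out. How do the groups lie around the metal? On Pd6, C5 lies opposite P1 at the start and the former H4 opposite Br2 at the end, and no rearranged form was examined.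

How far has H4 travelled at the top of the path? In the reactant form C4-H4 is 1.20 Å, at the transition state 1.63 Å. At the saddle point Pd6-H4 is 1.56 Å, in the product form 1.53 Å. What happens to the chain as H4 leaves it? Pd6-C4 moves from 2.28 Å in the reactant form to 2.24 Å at the saddle. Pd6-C5 is 2.01 Å in the reactant form, 2.13 Å at the saddle point and 2.31 Å in the product form. At the saddle point C5-C4 measures 1.41 Å; it is 1.49 Å in the reactant form and 1.36 Å in the product form. Do the phosphine and the bromide respond? In the reactant form Pd6-P1 is 2.38 Å, at the transition state 2.32 Å, in the product form 2.26 Å. Pd6-Br2 stands at 2.50 Å at the saddle point, against 2.44 Å in the reactant form and 2.55 Å in the product form. How does H4 sit against C4 and the metal on its last stretch? The angle C4-H4-Pd6 runs from 89° at the saddle point to 70° in the product form.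

OrbMol v2 approximates ωB97M-V/def2-TZVPD, and a small network trained at this level on similar steps corrected the electronic energies. The energies that follow belong to the geometries just read. The measure is gas-phase electronic energy, from the starting form, unless noted. The forward path carries a 1.9 kcal/mol barrier in electronic energy. The barrier rests on a single initial conformer. The step ends 2.0 kcal/mol below its start in electronic energy. The thermal terms stem from the potential without the correction. Adding those terms yields a barrier that comes to 1.1 kcal/mol in free energy (298 K, one atmosphere, Grimme's treatment of low modes). The free energy of the step at 298 K comes to -2.8 kcal/mol. The account closes on the scale of these energies. In one direction, forward or back, the barrier lies near the method's error. Zero-point energy is missing from the electronic energies, and a hydrogen moves in this step.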